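In `CS[c:6]1cc[c:8]([O:2][CH2:7][CH:4]=[CH2:10])[cH:9][cH:5]1>>CS[C:6]1=[CH:5][C@@H:9]([CH2:10][CH:4]=[CH2:7])[C:8](=[O:2])C=C1`, one bond has to be made, C9-C10, and one has to be broken, O2-C7. O2 is the ether oxygen of the reactant, joined to the ring carbon C8 on one side and to the methylene carbon C7 of the allyl group on the other. C9 is a ring carbon bearing hydrogen, next to C8, and C10 is the terminal methylene carbon of the allyl chain, joined to C7 through C4. The new bond links that terminal carbon to the ring carbon beside the oxygen-bearing one, so the chain is attached to the ring by the carbon that was its alkene end.

The remaining changes can be read off the two drawings. In the chain, C7-C4 rises to a double bond and C4-C10 drops to a single bond, so the alkene has shifted by one position along the three carbons. At the oxygen, C8-O2 rises to a double bond, and the ether has become a ketone. In the ring, C9-C8 drops to a single bond, C9-C5 drops to a single bond and C5-C6 rises to a double bond. C6 bears the methylthio group, across the ring from C8, and keeps it. C9 keeps its hydrogen and now carries the allyl chain as well, so the drawn product is a cyclohexadienone and the benzene ring of the reactant is gone.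

At the saddle point, O2, C7, C4, C10, C9 and C8 form a six-membered ring in a boat shape, and the changes at C9-C5 and C5-C6 lie outside that ring. What remains is the height of this one saddle point.

No structure was relaxed in a solvent: each number there rests on single points at the gas-phase geometries and is set against the gas phase; energies are electronic, at B3LYP-D3(BJ)/def2-SVP, the barrier counted from the minimum at the reactant end of the path; 0.5 kcal/mol or less counts as about the same. For this rearrangement the calculation finds a barrier of 36.3 kcal/mol in the gas phase. The conductor-like model lowers the barrier by 1.9 kcal/mol in acetonitrile and lowers it by 1.0 kcal/mol in toluene. SMD lowers the barrier by 1.3 kcal/mol in acetonitrile and lowers it by 0.7 kcal/mol in toluene. The two continuum models part most for acetonitrile: SMD gives a barrier 0.6 kcal/mol higher than the conductor-like model. Charges are IAO charges. As drawn, the labelled atoms are the ether oxygen O2, the allyl carbons C7, C4 and C10, and the ring carbons C8, C9, C5 and C6, and the bonds that change at them are C9-C10, O2-C7, C8-O2, C7-C4, C9-C8, C4-C10, C9-C5 and C5-C6. Signs aside, the labelled atoms bear 0.25 e more charge at the transition state than at the reactant end of the path. In every 100 steps computed alike whose labelled atoms bear over 0.10 e more charge, signs aside, at the transition state, acetonitrile in the conductor-like model lowers the barrier in 64, raises it in 16 and leaves it about the same in 20: this step belongs to the 64 with the lower barrier; in SMD acetonitrile lowers this step's barrier.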